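`C=[CH:4][N:2](N)[CH:8](O)[NH:6]C`

The ring of atoms in which the bonds change is a ring of four atoms at the saddle point of this step, N2, C4, N6 and C8: `C=[CH:4][N:2](N)[CH:8](O)[NH:6]C>>N/[N:2]=[CH:8]/O.C=[CH:4][NH:6]C`. A carbon-nitrogen bond forms, two carbon-nitrogen bonds break and a carbon-nitrogen single bond becomes a double bond: this step and the other members of its class, steps that start from one molecule, taken from a public data set and computed anew, share this pattern of bonds. Membership goes by the changing bonds and by which of them share an atom, not by what else the molecule bears; the largest member has 10 non-hydrogen atoms. The reactant is one open-chain molecule. C8 is a saturated carbon bonded to N2, N6, a hydroxyl group and a hydrogen atom. N2 bears no hydrogen: its three bonds run to C8, to an amino group and to C4. C4 is the inner carbon of a vinyl group, with a hydrogen atom of its own and a double bond to the methylene end. N6 is bonded to C8, a methyl group and a hydrogen atom. The atoms C4, N2, C8 and N6 form a chain, so C4 and N6 stand at its two ends with no bond between them. N2-C4 breaks and C8-N6 breaks, which parts the molecule into two. In `C=[CH:4][NH:6]C` the new bond N6-C4 places the vinyl group on N6, which now bears it, the methyl group and a hydrogen atom. In `N/[N:2]=[CH:8]/O` C8-N2 rises to a double bond, with the amino group on N2 and the hydroxyl group and a hydrogen atom on C8. The two barriers are taken from the minimum at the reactant end of the path; one level serves throughout, B3LYP-D3(BJ)/def2-SVP in the gas phase, for geometries and harmonic frequencies too; in this class one molecule passes through the saddle point. The zero-point energy is the vibrational energy left at absolute zero; the saddle point's share less the starting point's is added to the electronic barrier. This step's barrier: 70.1 kcal/mol in electronic energy, 68.2 kcal/mol with zero-point energy; the correction is -1.9 kcal/mol. Four in five of 156 counted steps of the class show a correction from -3.6 kcal/mol to -1.6 kcal/mol, median -2.5 kcal/mol; this step's correction lies inside that range. To estimate a further step of this class, take 2.5 kcal/mol off its electronic barrier and expect to be within 1.1 kcal/mol, as for at least four in five counted steps. Checked on this step itself: 67.6 kcal/mol from the rule, 68.2 kcal/mol from the calculation, a distance of 0.6 kcal/mol, inside the margin.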